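Start with what hangs on the reacting atoms. In `C1CC1[C:7]#[N+:8][O-:1]` the cyclopropyl ring sits on C7, and C7 is tied through N8 to O1, which carries the formal negative charge. In `CO[C:5]#[CH:2]` the methoxy group sits on C5, and the other end of the triple bond, C2, carries a hydrogen. Either end of one molecule can meet either end of the other, and each way of meeting forms two new bonds.

The substituted carbon at carbon path is drawn as `C1CC1[C:7]#[N+:8][O-:1].CO[C:5]#[CH:2]>>CO[c:5]1[c:7](C2CC2)[n:8][o:1][cH:2]1`. Here C7-C5 forms and O1-C2 forms, giving `COc1conc1C1CC1`, with the cyclopropyl carbon bonded to the methoxy carbon. The substituted carbon at oxygen path is drawn as `C1CC1[C:7]#[N+:8][O-:1].CO[C:5]#[CH:2]>>CO[c:5]1[o:1][n:8][c:7](C2CC2)[cH:2]1`. Here C7-C2 forms and O1-C5 forms, giving `CO[c:5]1[cH:2][c:7](C2CC2)[n:8][o:1]1`, with the methoxy carbon bonded to the ring oxygen. Both products hold C7, N8, O1, C2 and C5 in one five-membered ring. The cyclopropyl group stays on C7 and the methoxy group stays on C5 in each, and the two rings differ in the neighbours of those carbons.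

The forecaster reasoned that the methoxy oxygen would push electron density onto C2, and that C2 would be the nucleophilic end of the alkyne. It reasoned that C7 would be the electrophilic end of the dipole and O1 its electron-rich end. The forecaster argued that pairing C7 with C2 and O1 with C5 would be the best match, and it expected the other pairing to raise the barrier by forcing two electrophilic centers together. The forecaster expected that the substituted carbon at oxygen path would have the lower barrier, and it guessed a size for the gap between the two paths.

What follows is electronic energy at ωB97M-V/def2-TZVP on geometries from B3LYP-D3(BJ)/def2-SVP in the gas phase, with each barrier counted from the separated molecules, wherever nothing else is named. On the order of the two barriers, the blind forecast that the substituted carbon at oxygen path would have the lower barrier holds: the barrier in electronic energy above the separated molecules at ωB97M-V/def2-TZVP//B3LYP-D3(BJ)/def2-SVP in the gas phase on the substituted carbon at oxygen path, 12.4 kcal/mol, is lower than that on the substituted carbon at carbon path, 15.0 kcal/mol. The blind forecast of 4.0 kcal/mol for the gap by which the substituted carbon at oxygen path would lie below the other, both barriers taken in electronic energy above the separated molecules at ωB97M-V/def2-TZVP//B3LYP-D3(BJ)/def2-SVP in the gas phase, came out 1.4 kcal/mol too large, which counts as a hit.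

Now to the transition states, where the reacting atoms form a ring of five atoms on each path. Charges are IAO charges and bond orders are Wiberg bond orders in the IAO basis, at B3LYP-D3(BJ)/def2-SVP. The transition state is early in both paths. On the substituted carbon at carbon path the optimised structure has 2.20 Å for C7-C5 and 2.39 Å for O1-C2 at the transition state of the substituted carbon at carbon path. The substituted carbon at oxygen path has 2.19 Å for C7-C2 and 2.59 Å for O1-C5 at the transition state of the substituted carbon at oxygen path.

Returning from the geometry to the energies, the barrier in electronic energy above the separated molecules at ωB97M-V/def2-TZVP//B3LYP-D3(BJ)/def2-SVP in the gas phase of the substituted carbon at carbon path lies 2.6 kcal/mol above that of the substituted carbon at oxygen path. The substituted carbon at oxygen path is favoured over the substituted carbon at carbon path, of the paths computed. For the two products, the reaction energy in electronic energy between the separate, relaxed molecules of the two sides at ωB97M-V/def2-TZVP//B3LYP-D3(BJ)/def2-SVP in the gas phase on the substituted carbon at carbon path, -87.6 kcal/mol, is higher than that on the substituted carbon at oxygen path, -95.0 kcal/mol.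

Next, where does the charge sit at the two transition states? Beginning on the cyclopropyl-bearing carbon, the charge on C7 at the transition state of the substituted carbon at oxygen path, 0.04 e, and that at the transition state of the substituted carbon at carbon path, 0.03 e, are about the same. On the alkyne carbons, the substituted carbon at carbon path shows 0.11 e on C5 at the transition state of the substituted carbon at carbon path and -0.29 e on C2. The substituted carbon at oxygen path shows 0.19 e on C5 at the transition state of the substituted carbon at oxygen path and -0.34 e on C2. At the oxygen of the first molecule, the charge on O1 at the transition state of the substituted carbon at oxygen path, -0.39 e, is more negative than that at the transition state of the substituted carbon at carbon path, -0.31 e.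

Does the barrier go along with the charge on O1 at the transition state?

In this pair the lower barrier in electronic energy above the separated molecules at ωB97M-V/def2-TZVP//B3LYP-D3(BJ)/def2-SVP in the gas phase goes with the more negative charge on O1 at the transition state.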